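`C[CH:6]1[O:3][CH2:4][CH2:7]1`

A: Start with the ring in which the bonds change: O3, C4, C7 and C6. In `C[CH:6]1[O:3][CH2:4][CH2:7]1` these atoms already make up the ring as drawn, and C6 carries a methyl group outside it.

B: And the products are `C[CH:6]=[O:3]` and `[CH2:4]=[CH2:7]`. Which bonds have to go?

A: Two opposite edges. C6-C7 breaks, and C4-O3 breaks. The other two edges stay and take up what is freed. C6-O3 rises to a double bond, giving the aldehyde. C4-C7 rises to a double bond, giving ethene.

B: So one molecule splits into two pieces. What does the saddle point look like?

A: At the saddle point the reacting atoms form a ring of four atoms. The saddle point and the minima on both sides of it were optimised at B3LYP-D3(BJ)/def2-SVP in the gas phase. Every other level here is a single point on those structures.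

B: Then the questions are plain. How high is the barrier at the geometry's own level? What do the other levels give for it? And how does the reaction energy come out at each of them?

A: The convention before any energy: what follows is electronic energy at B3LYP-D3(BJ)/def2-SVP in the gas phase wherever nothing else is named, with each barrier counted from the minimum at the reactant end of the path.

B: Good. The barriers, then.

A: They come as one set: keeping the structures of the saddle point and of the minima on both sides as B3LYP-D3(BJ)/def2-SVP gave them, the barrier in electronic energy above the minimum at the reactant end of the path in the gas phase is 64.6 kcal/mol at B3LYP-D3(BJ)/def2-SVP, 65.0 kcal/mol at B3LYP/def2-SVP, 67.8 kcal/mol at M06-2X/def2-TZVP and 66.3 kcal/mol at ωB97M-V/def2-TZVP.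

B: Now the reaction energies, in the same order of levels.

A: For the geometry's own level the calculation finds a reaction energy of 4.3 kcal/mol in electronic energy between the minima at the two ends of the path at B3LYP-D3(BJ)/def2-SVP in the gas phase. With the dispersion term left out there is a reaction energy of 2.7 kcal/mol in electronic energy between the minima at the two ends of the path at B3LYP/def2-SVP//B3LYP-D3(BJ)/def2-SVP in the gas phase.

B: And the two levels with the other basis set?

A: One of them yields a reaction energy of 7.3 kcal/mol in electronic energy between the minima at the two ends of the path at M06-2X/def2-TZVP//B3LYP-D3(BJ)/def2-SVP in the gas phase. The other has a reaction energy of 6.6 kcal/mol in electronic energy between the minima at the two ends of the path at ωB97M-V/def2-TZVP//B3LYP-D3(BJ)/def2-SVP in the gas phase.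

B: Back to the barrier. What does the dispersion term do to it?

A: Here at B3LYP-D3(BJ)/def2-SVP, in electronic energy, the D3(BJ) dispersion term moves the barrier, counted from the minimum at the reactant end of the path, by 0.4 kcal/mol, which counts as about the same.

B: And the shifts against the geometry's own level, again in order?

A: Taking them one at a time, set against B3LYP-D3(BJ)/def2-SVP, M06-2X/def2-TZVP//B3LYP-D3(BJ)/def2-SVP raises the barrier, counted from the minimum at the reactant end of the path, by 3.2 kcal/mol, both in electronic energy in the gas phase.

B: The remaining level?

A: For that one, set against B3LYP-D3(BJ)/def2-SVP, ωB97M-V/def2-TZVP//B3LYP-D3(BJ)/def2-SVP raises the barrier, counted from the minimum at the reactant end of the path, by 1.7 kcal/mol, both in electronic energy in the gas phase.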